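`[CH2:9]=[NH+:1][CH2-:6].COC[N:5]=[CH2:2]`

The bonds to make are C9-C2 and C6-N5, and I read them off `[CH2:9]=[NH+:1][CH2-:6].COC[N:5]=[CH2:2]>>COC[N:5]1[CH2:6][NH:1][CH2:9][CH2:2]1`. Two new bonds, then, both running between the two molecules. No atom leaves. I take the partners one at a time. The dipole is `[CH2:9]=[NH+:1][CH2-:6]`: N1 stands in the middle, with C9 double-bonded to it on one side and C6 singly bonded on the other. As drawn, N1 carries the plus charge and C6 the minus charge. The partner imine is `COC[N:5]=[CH2:2]`: C2 is a methylene end, double-bonded to N5, and N5 bears the methoxymethyl group.

Now I join them. C9 goes to C2. C6 goes to N5. C9-N1 drops to a single bond. C2-N5 drops to a single bond. I walk around the product `COC[N:5]1[CH2:6][NH:1][CH2:9][CH2:2]1`: N5, C6, N1, C9, C2, and back to N5. That is a five-membered ring, with the methoxymethyl group on N5 outside the ring and a hydrogen on N1. The formal charges of the dipole are gone in the product.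

Where is the fork, then? The bonds cannot tell the paths apart: both make C9-C2 and C6-N5, and both end in the same drawn product. The fork lies in the name. On the endo path the methoxymethyl group on N5 points to the side of N1, the dipole's middle atom. On the exo path it points away from N1. In each transition state the reacting atoms form a ring of five atoms.

I put my questions down. How high is each barrier, counted from the same zero? Which of the two paths is favoured, and by what gap? And what differs between the two transition states, given that the bonds are the same?

Before I put a height on either path, I fix the terms: unless something else is named, barriers are counted from the separated molecules and given in electronic energy, in the gas phase, at ωB97M-V/def2-TZVP//B3LYP-D3(BJ)/def2-SVP.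

Now the two heights. From the endo path to the exo path the barrier in electronic energy above the separated molecules at ωB97M-V/def2-TZVP//B3LYP-D3(BJ)/def2-SVP in the gas phase goes up by 1.4 kcal/mol, from -3.1 kcal/mol to -1.7 kcal/mol. On the fork itself, the endo path is favoured over the exo path, of the paths computed.

I move on to the transition states themselves. For what I read there I need one more convention: the bond orders are of Wiberg's kind, in the IAO basis and the charges are IAO charges, at B3LYP-D3(BJ)/def2-SVP. How far has each path come by its saddle point? The transition state is early in both paths. Next I ask about the two new bonds, and about the charges on the atoms C6 and C2. The two paths are about the same in the share of its change in bond order that C9-C2 has made, the share of its change in bond order that C6-N5 has made, the charge on C6 and the charge on C2, all at the transition state.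

What differs, then? I go to the two atoms still open, C9 and N5. C9 is the dipole's carbon that joins C2. The charge on C9 at the endo transition state, -0.34 e, is more negative than that at the exo transition state, -0.31 e. N5 is the imine's nitrogen that joins C6, and it carries the methoxymethyl group. The calculation places -0.34 e on N5 at the endo transition state and -0.36 e on N5 at the exo transition state.

Now I turn to the far end of the step. Endo and exo lead to the same drawn molecule, `COCN1CCNC1`. The reaction energy in electronic energy between the separate, relaxed molecules of the two sides at ωB97M-V/def2-TZVP//B3LYP-D3(BJ)/def2-SVP in the gas phase on the endo path, -68.6 kcal/mol, and that on the exo path, -68.6 kcal/mol, are about the same.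

One question remains: how do the two barriers stand in the calculation that made the geometries? The barrier in electronic energy above the separated molecules at B3LYP-D3(BJ)/def2-SVP in the gas phase on the endo path, -5.7 kcal/mol, and that on the exo path, -4.9 kcal/mol, are about the same.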